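The structures as drawn, `O=[C:6]=[CH2:2].CCO[CH:7]=[CH2:9]>>CCO[C@@H:7]1[C:6](=O)[CH2:2][CH2:9]1`, place an oxygen on two of the four reacting carbons and hydrogens on the other two. The step drawn here, read from left to right, is a [2+2] cycloaddition of a ketene with an alkene to a cyclobutanone. The ketene `O=[C:6]=[CH2:2]` is a chain of three heavy atoms: an oxygen, then C6, then C2. C6 is doubly bonded to both of its neighbours and carries no hydrogen, while C2 is a methylene end with two hydrogens. The alkene `CCO[CH:7]=[CH2:9]` is ethyl vinyl ether, and its double bond joins C7 to C9. C7 carries one hydrogen and the ethoxy group, which is attached through its oxygen; C9 is a methylene end with two hydrogens. The ethoxy group is the one substituent on this double bond, and the oxygen on C6 is the one atom on the ketene's carbons besides hydrogen.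

Two bonds form in this step. C6 of the ketene bonds to C7, the carbon that carries the ethoxy group, and this new bond is C6-C7. C2 bonds to C9, the methylene end of the alkene, and this new bond is C2-C9. C2-C6 drops to a single bond, and C7-C9 drops to a single bond. No bond is drawn as broken: each of the two double bonds that takes part keeps its pair of carbons joined, and the ketene's oxygen remains doubly bonded to C6. The ethyl part of the ethoxy group takes part in none of the bonds that change.

The product is `CCO[C@@H:7]1[C:6](=O)[CH2:2][CH2:9]1`. Its ring runs through C6, C2, C9 and C7 and closes from C7 back to C6. The drawn product is a four-membered ring ketone. C6 is now the carbonyl carbon of that ketone, with C2 and C7 as its ring neighbours. C2 and C9 are adjacent methylene groups, each still with its two hydrogens. C7 carries the ethoxy group next to the carbonyl carbon, and its four neighbours, hydrogen, oxygen, C6 and C9, are all different, so it is a stereocentre, drawn in one configuration.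

How far a bond has come means the share that it has made of its change in Wiberg bond order between the path's two ends; energies are electronic, at B3LYP-D3(BJ)/def2-SVP, in the gas phase, counted from the complex of the two partners. The step has a barrier of 37.1 kcal/mol and a reaction energy of -15.6 kcal/mol. At the saddle point C2-C9 measures 2.40 Å (bond order 0.38) and C6-C7 measures 1.74 Å (bond order 0.61). On the mean the two forming bonds have come 52% of their way at the saddle point; the 53 steps of its class computed alike show a median of 41%, eight of ten between 26% and 49%: this step lies over the upper end of that span. Of these steps the half with a reaction energy of -28.4 kcal/mol or under has its saddle points at a median of 30%, the other half at 47%: in this class the bonds have come less far at the saddle points of the more downhill steps; this step is of the less downhill half. From class to class: of the 87 classes computed alike, the third whose median reaction energies are the most downhill (-107.9 kcal/mol to -31.5 kcal/mol) has its classes' saddle points at a median of 27%, the middle third 39%, the third at the uphill end (-9.5 kcal/mol to +39.7 kcal/mol) 51%; this step's class, at -28.4 kcal/mol, is of the middle third; for related steps textbooks know this direction, the more downhill the earlier the saddle point, as the Hammond postulate. Over the steps of this step's class the bond in C2-C9's place is the further along at the saddle point in 0 of every 100, the one in C6-C7's place in 100; in 0 the two are level or no call can be made; in this step C6-C7 is the further along.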